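How high a barrier separates the substrate and the trifluoromethyl radical from the product of this step? The reaction, with labels on the reacting atoms, is `NC(=O)c1[nH]c2ccc(Br)cc2c1S(=O)(=O)N1CCC(NS(=O)(=O)[CH:8]=[CH2:6])CC1.F[C:1](F)F>>NC(=O)c1[nH]c2ccc(Br)cc2c1S(=O)(=O)N1CCC(NS(=O)(=O)[CH:8][CH2:6][C:1](F)(F)F)CC1`. In kind, the step is an addition of a carbon radical to the unsubstituted end of an alkene that bears a sulfonyl group. Reading the drawing from left to right, one bond forms, C6-C1, and none breaks. C6-C8, the double bond of the alkene, becomes single. C6 is the methylene carbon and carries two hydrogens. C8 bears one hydrogen and the sulfonyl group, and in the product C8 holds the unpaired electron. The sulfonyl group links through a nitrogen to a six-membered ring, which holds a second nitrogen. C1 carries three fluorines and, on the left of the drawing, holds the unpaired electron. Two questions stay open from the drawing. How far apart are C6 and C1 in the transition structure? What length does C6-C8 have there? The computed structure has C6-C1 measuring 2.31 Å at the transition state, beside C6-C8 measuring 1.34 Å at the transition state. The comparison for the alkene bond is C6-C8 measuring 1.32 Å at the start of the path. Both bonds drawn single on the right of the reaction appear as C6-C1 measuring 1.51 Å at the path's product end and C6-C8 measuring 1.48 Å at the product end of the path. Now the energies: the measure is gas-phase free energy (low modes treated after Grimme, at 298 K and 1 atm), from the two partners' complex. Energies and structures stem from a neural network potential, OrbMol v2. How high is the climb to the transition state? The calculation finds a 4.2 kcal/mol barrier. Where does the step end? The step comes with a reaction energy of -35.0 kcal/mol, between the path's two minima. A single arrangement and conformer of the partners was followed, and a lower one may exist. The potential aims to copy ωB97M-V in def2-TZVPD.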